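`C[n:8]1[n:3][c:1](C2CC2)[o:5][c:9]1=O`

Bonds to track in this step, C1-O5 and N8-C9, both in the ring of the reactant: `C[n:8]1[n:3][c:1](C2CC2)[o:5][c:9]1=O>>C[N-:8][N+:3]#[C:1]C1CC1.O=[C:9]=[O:5]`. The step drawn here, read from left to right, is a loss of carbon dioxide from a 1,3,4-oxadiazol-2(3H)-one to a nitrile imine.

Reading the reactant: a five-membered ring of C1, N3, N8, C9 and O5, with N3 bonded to N8 and O5 joined to both C1 and C9. C9 is the carbonyl carbon and carries an exocyclic oxygen as well. N8 bears the methyl group, and C1 bears the cyclopropyl group. Two bonds break, and no bond forms between atoms that were apart. C1-O5 breaks. N8-C9 breaks. The ring is cut at two places, which gives two fragments. One fragment is C9 with its two oxygens: C9-O5 rises to a double bond, and this piece of the ring is the carbon dioxide. The other fragment is the open chain C1, N3, N8. C1-N3, drawn double in the ring, rises to a triple bond. The chain is drawn with formal charges, negative on N8 and positive on N3; the reactant is drawn with none.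

Every barrier here is an electronic energy at B3LYP-D3(BJ)/def2-SVP; a solvent model enters by single points alone, on the geometries optimised in the gas phase; the zero of every barrier is the reactant at its lowest located minimum. This step has a barrier of 46.8 kcal/mol in a conductor-like polarizable continuum model of acetonitrile and one of 47.6 kcal/mol in the SMD (solvation model based on density) continuum model of acetonitrile, a shift of +0.8 kcal/mol with the change of model. With 111 steps of this class counted, the shift of the barrier has +0.5 kcal/mol as its median and +0.2 kcal/mol to +0.8 kcal/mol as the span of eight in ten; this step is one of the counted; it lies at the upper edge of that span. For a further step that belongs to this class, add 0.5 kcal/mol to its barrier in the conductor-like model of acetonitrile to estimate the one in the SMD model of acetonitrile; the margin that goes with the estimate is 0.3 kcal/mol (so far does the span reach from its median); what the margin covers is the shift's spread among the counted steps, not a model's error; the margin of this class is larger than half of its median shift (0.3 kcal/mol against 0.5 kcal/mol): in eight of ten counted steps the barrier shifts the same way, by +0.2 kcal/mol at one end and +0.8 kcal/mol at the other. With this step's own numbers the rule reads 46.8 kcal/mol plus 0.5 kcal/mol, or 47.3 kcal/mol; in the SMD model of acetonitrile the calculation finds 47.6 kcal/mol, so that 0.3 kcal/mol lies between the two, inside the margin; had nothing been added, 0.8 kcal/mol would lie between the two.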